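What could the forecaster see, and what not? It saw the structures, the bonds that change, the level and the medium, and it saw no number of the calculation. The reactant, `[C-:2]#[N+:5][c:6]1cccc(-c2cccc(OC)c2)c1`, is built from two benzene rings joined by a single bond. One ring carries a methoxy group. The other carries the isocyano group, with N5 bound to the ring carbon C6 and C2 at the terminal end. As drawn, N5 bears a formal positive charge and C2 a formal negative one. In the product, `COc1cccc(-c2ccc[c:6]([C:2]#[N:5])c2)c1`, the ring carbon C6 is bound to C2, and N5 stands at the terminal end. As drawn, from left to right, this step is a rearrangement of an isocyanide to a nitrile. Two bonds are on the list of changes: C6-C2 forms and C6-N5 breaks.

What needs answering from here? Three things: the height of the barrier, the lengths of the two bonds at the saddle point, and where that point lies between the ends of the path. The forecaster pictured a single shift in which C6 passes from N5 to C2. It reasoned that an aryl carbon should migrate somewhat more easily than an alkyl carbon because the ring's pi system would interact with the developing electron deficiency. The forecaster judged that the methoxyphenyl ring would be too remote to move the barrier away from that of the parent compound. It guessed a figure for the barrier on that reasoning. It expected C6 to sit at a stretched distance from both N5 and C2, with N5 slightly the closer. The forecaster reasoned that the two partial bonds would be comparable in strength at the saddle point, so it judged that the transition state would be central.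

How high is the barrier, then? For the energies, the level is ωB97M-V/def2-TZVP//B3LYP-D3(BJ)/def2-SVP in the gas phase and the energies are given in electronic energy, unless something else is named; a barrier is counted from the minimum at the reactant end of the path. On the geometries optimised at B3LYP-D3(BJ)/def2-SVP, the saddle point's and those of the minima on both sides, the barrier in electronic energy above the minimum at the reactant end of the path in the gas phase comes to 42.1 kcal/mol at B3LYP-D3(BJ)/def2-SVP, 37.4 kcal/mol at M06-2X/6-311+G(d,p), 41.2 kcal/mol at PBE0-D3(BJ)/def2-SVP, 42.1 kcal/mol at ωB97X-D/def2-SVP and 37.1 kcal/mol at ωB97M-V/def2-TZVP. The blind forecast of 38.0 kcal/mol for the barrier in electronic energy above the minimum at the reactant end of the path at ωB97M-V/def2-TZVP//B3LYP-D3(BJ)/def2-SVP in the gas phase was 0.9 kcal/mol too high, which counts as a hit.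

Does the barrier depend on the continuum placed around the molecule? Going from the gas phase to the SMD (solvation model based on density) continuum model of acetonitrile at B3LYP-D3(BJ)/def2-SVP, in electronic energy, moves the barrier, counted from the reactant at its lowest located minimum, by 0.5 kcal/mol, which counts as about the same. Going from the gas phase to the SMD (solvation model based on density) continuum model of toluene at B3LYP-D3(BJ)/def2-SVP, in electronic energy, moves the barrier, counted from the reactant at its lowest located minimum, by 0.3 kcal/mol, which counts as about the same.

What separates the two ends of the path? The calculation arrives at a reaction energy in electronic energy between the minima at the two ends of the path at ωB97M-V/def2-TZVP//B3LYP-D3(BJ)/def2-SVP in the gas phase that comes to -19.7 kcal/mol.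

Next comes the geometry, one bond at a time. What happens to the bond that breaks? The path opens with C6-N5 measuring 1.38 Å at the reactant end of the path. The saddle point then has C6-N5 measuring 1.79 Å at the transition state. The forecast of 1.80 Å for C6-N5 was 0.01 Å too long, which counts as a hit.

And the bond that forms? The path ends with C6-C2 measuring 1.44 Å at the product end of the path. The optimised saddle point has C6-C2 measuring 1.64 Å at the transition state. The forecast of 1.85 Å for C6-C2 was 0.21 Å too long.

What moves as the molecule crosses the saddle point? The structure has a single imaginary frequency of 396i cm-1. C6-N5 makes up 81% of the stretching of the two forming and breaking bonds in the imaginary mode, while C6-C2 makes up 19% of the stretching of the two forming and breaking bonds in the imaginary mode.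

That leaves the question of where the saddle point lies, and it needs a measure of bonding. For that, bond orders are Wiberg bond orders in the IAO basis and charges are IAO charges, at B3LYP-D3(BJ)/def2-SVP. What do the two bonds amount to at this point? The structure carries C6-C2 with a bond order of 0.69 at the transition state and C6-N5 with a bond order of 0.44. By this measure the two partial bonds are further apart in strength than the forecaster expected, with C6-C2 the stronger. And how far has each come between the two ends of the path? C6-C2 has made 62% of its change in bond order, and C6-N5 has made 59% of its change in bond order. The two forming and breaking bonds have made 61% of their change in bond order on average. The calculation also has a synchronicity of 0.98 at the transition state. Along the path the bonds change in one stage. The blind forecast that the transition state would be central does not hold: the transition state is late.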